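Start with me at the reactant end, where every bond still stands as drawn. You have two molecules. One is `[CH:2]#[N+:3][NH-:5]`, a chain of three heavy atoms: C2 carries a hydrogen and is drawn with a triple bond to N3, N3 bears the formal positive charge, and N5, with its one hydrogen, bears the formal negative charge. The other is `C[C:4](C)=[CH:9]C#N`, an alkene in which C4 holds two methyl groups and C9 holds a hydrogen and the cyano group.

What comes out? The product is `C[C:4]1(C)[NH:5][N:3]=[CH:2][C@H:9]1C#N`. Count its ring and you find five members: C4, N5, N3, C2 and C9. So two bonds form. C2-C9 forms between the carbon end of the chain and the alkene carbon with the cyano group. N5-C4 forms between the nitrogen end and the carbon with the two methyl groups. Inside the partners, C2-N3 drops to a double bond and C9-C4 drops to a single bond. At the transition state the reacting atoms form a ring of five atoms.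

Now the open questions. Where on the path does the transition state lie? How high is it? Do the two new bonds change together or one after the other?

Two conventions, and then you can walk. On the bonds, by bond order is meant the Wiberg bond order in the IAO basis, by charge the IAO charge. On the energies, what follows is electronic energy at B3LYP-D3(BJ)/def2-SVP in the gas phase wherever nothing else is named, with each barrier counted from the complex of the two partners.

Take a point near the start of the stretch and look at the two gaps across which the ring has to close. There, at 24% of the stretch of the path in which the bonds change the electronic energy at B3LYP-D3(BJ)/def2-SVP in the gas phase is 13.0 kcal/mol above the complex of the two partners, with C2-C9 at 2.49 Å (bond order 0.13), N5-C4 at 2.41 Å (0.15).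

Where is the top? In the calculation, the transition state lies at 36% of the stretch of the path in which the bonds change. How is that position to be called? Judged by how far the bond changes have come, the transition state is early. And how high is it? The climb comes out as a barrier of 14.4 kcal/mol in electronic energy above the complex of the two partners at B3LYP-D3(BJ)/def2-SVP in the gas phase. A second energy on the same geometry gives a barrier of 15.0 kcal/mol in electronic energy above the complex of the two partners at ωB97M-V/def2-TZVP//B3LYP-D3(BJ)/def2-SVP in the gas phase.

Now the question of order. You have one new bond at a carbon end and one at a nitrogen end, so ask which of them has come further at the top. The computed bond orders say that at the transition state, N5-C4 and C2-C9 are about equally far along. And over the whole stretch? Along the path N5-C4 and C2-C9 change together.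

What remains is the product end. Keep your eye on the same two distances, now as bonds of the ring: at 100% of the stretch of the path in which the bonds change the electronic energy at B3LYP-D3(BJ)/def2-SVP in the gas phase is 38.3 kcal/mol below the complex of the two partners, with C2-C9 at 1.61 Å (bond order 0.93), N5-C4 at 1.63 Å (0.89).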